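In `CCN1[CH2:4][CH:3]=[CH:6][CH2:8]1` the ethyl group stands on the ring nitrogen, and that nitrogen is bonded to C4 and C8. Each of these two carbons is a methylene carbon and carries one named hydrogen: H4 on C4, H8 on C8. Next to C4 stands C3, next to C8 stands C6, and C3 and C6 are joined by the one double bond of the ring. The ring has five atoms, one nitrogen and four carbons.

What does the reaction make of this ring? The step as drawn is `CCN1[CH2:4][CH:3]=[CH:6][CH2:8]1>>CCn1[cH:4][cH:3][cH:6][cH:8]1.[H][H]`. The ring stays a ring of five atoms, the ethyl group stays on the nitrogen, and the two named hydrogens leave as one molecule of dihydrogen.

Which bonds have to change? Two bonds to hydrogen are lost: H4-C4 breaks and C8-H8 breaks. One bond forms, H4-H8, between two hydrogens that start on different carbons. In the ring, C4-C3 rises to a double bond, C6-C8 rises to a double bond, and C3-C6 drops to a single bond. The drawn ring therefore goes from one double bond to two. C4 and C8 each keep one hydrogen, and C3 and C6 keep theirs. The three bonds of the ring nitrogen are the same on both sides as drawn.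

All of this belongs to one step, with one saddle point between the reactant and the two products. How high is that saddle point?

Each number in a solvent rests on single points at the gas-phase geometries, in electronic energy at B3LYP-D3(BJ)/def2-SVP, and is set against the gas phase; the barrier is counted from the minimum at the reactant end of the path; up to 0.5 kcal/mol counts as about the same. The calculation finds a barrier of 45.5 kcal/mol in the gas phase for this step. Acetonitrile lowers the barrier by 1.4 kcal/mol in the conductor-like model and lowers it by 1.2 kcal/mol in SMD. Toluene lowers the barrier by 0.8 kcal/mol in the conductor-like model and lowers it by 0.4 kcal/mol in SMD: the second counts as about the same as in the gas phase. Acetonitrile leaves the barrier 0.6 kcal/mol below where toluene leaves it, both in the conductor-like model.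

Which atoms does the step touch? The charges are IAO charges. The named atoms are the ring carbons C3, C4, C6 and C8 and the hydrogens H4 and H8: H4-C4 and C8-H8 break, H4-H8 forms, C4-C3 rises to a double bond, C6-C8 rises to a double bond, and C3-C6 drops to a single bond. Signs aside, the named atoms bear 0.19 e less charge at the transition state than at the reactant end of the path. Of every 100 steps computed alike whose named atoms bear over 0.10 e less charge, signs aside, at the transition state, acetonitrile in the conductor-like model lowers the barrier in 31, leaves it about the same in 35 and raises it in 34: this step is one of the 31 with the lower barrier; in SMD acetonitrile lowers this step's barrier.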